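The bonds to be made and broken are named by the labels of the drawn reaction: `CC(=O)[C:3]#[N+:1][O-:4].COC(=O)[CH:5]=[CH2:9]>>COC(=O)[C@H:5]1[C:3](C(C)=O)=[N:1][O:4][CH2:9]1`. The step drawn here, read from left to right, is a 1,3-dipolar cycloaddition of a nitrile oxide to an alkene. Two bonds have to be made, C3-C5 and O4-C9, and no link between two atoms is broken outright. The nitrile oxide `CC(=O)[C:3]#[N+:1][O-:4]` carries its reacting unit as a chain of three atoms: C3 is triply bonded to N1, N1 bears the formal positive charge, and O4, singly bonded to N1, bears the formal negative charge. The one substituent on this chain is an acetyl group on C3, and its ketone carbonyl carbon is bonded directly to C3. The alkene `[CH2:9]=[CH:5]C(=O)OC` is methyl acrylate: C5 bears one hydrogen and the methyl ester group, and C9 is the unsubstituted methylene end. As drawn, C3 joins the ester-bearing C5, and O4 joins the methylene end C9. C3-N1 drops from a triple to a double bond, and C5-C9 drops to a single bond. N1-O4 is drawn as a single bond on both sides of the arrow. The product `COC(=O)[C@@H:5]1[CH2:9][O:4][N:1]=[C:3]1C(C)=O` holds a new five-membered ring made up of C3, N1, O4, C9 and C5, and its formal charges are gone. In that ring C3 bears the acetyl group, C5 is a stereocentre bearing its hydrogen and the ester group, and C9 is a methylene group bonded to O4. Gas phase, electronic energies, barriers from the separated molecules; the geometries come from B3LYP-D3(BJ)/def2-SVP. 12.8 kcal/mol at B3LYP/def2-SVP, 5.5 kcal/mol at B3LYP-D3(BJ)/def2-SVP: this step's barrier moves by -7.3 kcal/mol between the two. For that change the class's median is -7.7 kcal/mol over 1,453 steps computed alike; eight of ten lie between -9.1 kcal/mol and -6.3 kcal/mol; this step lies inside that span. Add the class's median to a barrier at B3LYP/def2-SVP: in eight of ten or more of these steps the sum lay within 1.4 kcal/mol of the barrier at B3LYP-D3(BJ)/def2-SVP; on a next step of the class allow for as much. On this step itself 12.8 kcal/mol with the median added gives 5.1 kcal/mol, 0.4 kcal/mol from the 5.5 kcal/mol at B3LYP-D3(BJ)/def2-SVP: within that allowance.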